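Look at `[CH3:8][OH:3].C1CC([C:5](C2CC2)=[O:4])C1>>[CH2:8]=[O:3].C1CC([C@H:5](C2CC2)[OH:4])C1`. C5 is a carbonyl carbon that carries a cyclopropyl ring and a cyclobutyl ring, with O4 double-bonded to it. On the other partner, C8 carries H8, and O3 next to it carries H3. As drawn, from left to right, this step is an uncatalysed transfer of two hydrogens from an alcohol to a carbonyl group. Which bonds must change? H8-C8 and O3-H3 break, while H8-C5 and H3-O4 form. C8-O3 rises to a double bond and C5-O4 drops to a single bond. You end up with formaldehyde and a secondary alcohol that has a new stereocentre at C5.

How hard should that be? The forecaster reasoned that two bonds to hydrogen must stretch at once. It thought the hydrogen passing from carbon to carbon would move through a bent arrangement. It argued that the cyclopropyl ring should stabilise the ketone and should raise the barrier. The forecaster concluded that the step would be intrinsically hard. For the energy of the step, the forecaster reasoned that reducing a ketone should release less energy than reducing formaldehyde. It argued that the alkyl and cyclopropyl groups should stabilise the ketone more than the alcohol, so the step should be uphill as drawn.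

Now for the numbers, and you need to know how they are counted: the level is ωB97M-V/def2-TZVP//B3LYP-D3(BJ)/def2-SVP in the gas phase and the energies are given in electronic energy, unless something else is named; a barrier is counted from the separated molecules. How high is the climb, then? The calculation gives a 32.9 kcal/mol barrier in electronic energy above the separated molecules at ωB97M-V/def2-TZVP//B3LYP-D3(BJ)/def2-SVP in the gas phase. The blind forecast of 45.0 kcal/mol for the barrier in electronic energy above the separated molecules at ωB97M-V/def2-TZVP//B3LYP-D3(BJ)/def2-SVP in the gas phase was 12.1 kcal/mol too high.

Is that the only way to quote this saddle point? You can also start from the complex that the two partners form. From there the climb comes out as a 40.5 kcal/mol barrier in electronic energy above the complex of the two partners at ωB97M-V/def2-TZVP//B3LYP-D3(BJ)/def2-SVP in the gas phase. Counted from the complex of the two partners the barrier in electronic energy at B3LYP-D3(BJ)/def2-SVP in the gas phase is 12.1 kcal/mol higher than counted from the separated molecules. Keep basis-set superposition in mind: with a double-zeta basis, partners that sit close use each other's basis functions, so the complex and the saddle point both come out a few kcal/mol too low relative to the separated molecules.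

Now keep the geometries and change the level. On the geometries optimised at B3LYP-D3(BJ)/def2-SVP, the saddle point's and those of the minima on both sides, the barrier in electronic energy above the separated molecules in the gas phase comes to 24.1 kcal/mol at B3LYP-D3(BJ)/def2-SVP, 22.2 kcal/mol at PBE0-D3(BJ)/def2-SVP, 32.0 kcal/mol at ωB97X-D/6-311+G(d,p), 31.8 kcal/mol at ωB97X-D/def2-TZVP and 32.9 kcal/mol at ωB97M-V/def2-TZVP. What does each change do to the count? Going from B3LYP-D3(BJ)/def2-SVP to PBE0-D3(BJ)/def2-SVP//B3LYP-D3(BJ)/def2-SVP, in electronic energy in the gas phase, lowers the barrier, counted from the separated molecules, by 1.9 kcal/mol. Going from B3LYP-D3(BJ)/def2-SVP to ωB97X-D/def2-TZVP//B3LYP-D3(BJ)/def2-SVP, in electronic energy in the gas phase, raises the barrier, counted from the separated molecules, by 7.7 kcal/mol, and going from B3LYP-D3(BJ)/def2-SVP to ωB97X-D/6-311+G(d,p)//B3LYP-D3(BJ)/def2-SVP, in electronic energy in the gas phase, raises the barrier, counted from the separated molecules, by 7.9 kcal/mol.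

And if you surround the molecules with a continuum? Going from the gas phase to a conductor-like polarizable continuum model of acetonitrile at B3LYP-D3(BJ)/def2-SVP, in electronic energy, raises the barrier, counted from the separated molecules, by 2.4 kcal/mol, and going from the gas phase to the SMD (solvation model based on density) continuum model of acetonitrile at B3LYP-D3(BJ)/def2-SVP, in electronic energy, raises the barrier, counted from the separated molecules, by 1.6 kcal/mol. Going from the gas phase to a conductor-like polarizable continuum model of toluene at B3LYP-D3(BJ)/def2-SVP, in electronic energy, raises the barrier, counted from the separated molecules, by 1.4 kcal/mol, and going from the gas phase to the SMD (solvation model based on density) continuum model of toluene at B3LYP-D3(BJ)/def2-SVP, in electronic energy, raises the barrier, counted from the separated molecules, by 1.2 kcal/mol.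

Where does the step lead? The step shows a 13.6 kcal/mol reaction energy in electronic energy between the minima at the two ends of the path at ωB97M-V/def2-TZVP//B3LYP-D3(BJ)/def2-SVP in the gas phase. It also has a 15.6 kcal/mol reaction energy in electronic energy between the minima at the two ends of the path at B3LYP-D3(BJ)/def2-SVP in the gas phase. The calculation adds a 12.1 kcal/mol reaction energy in electronic energy between the separate, relaxed molecules of the two sides at ωB97M-V/def2-TZVP//B3LYP-D3(BJ)/def2-SVP in the gas phase. The blind forecast of 10.0 kcal/mol for the reaction energy in electronic energy between the separate, relaxed molecules of the two sides at ωB97M-V/def2-TZVP//B3LYP-D3(BJ)/def2-SVP in the gas phase was 2.1 kcal/mol too low.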